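In `Fc1cccc([C@H:7]([F:2])[CH2:9][SiH3:8])c1>>Fc1cccc([CH:7]=[CH2:9])c1.[F:2][SiH3:8]`, Si8-F2 forms, Si8-C9 breaks and C7-F2 breaks. The step drawn here, read from left to right, is a four-centre beta-elimination of a 2-substituted ethylsilane. The reactant, `Fc1cccc([C@H:7]([F:2])[CH2:9][SiH3:8])c1`, is a benzene ring with a fluorine atom on one ring carbon and, meta to that carbon, a two-carbon side chain. C7 is the chain carbon joined to the ring; it is a stereocentre, bearing the ring, one hydrogen, F2 and C9. C9 is a methylene carbon whose remaining bond runs to Si8, the silicon atom of a silyl group with three hydrogens. F2 and Si8 therefore stand on neighbouring carbons. The product side holds two separate molecules. One is `[CH2:9]=[CH:7]c1cccc(F)c1`, meta-fluorostyrene, whose vinyl group is built from C7 and C9. The other is `[F:2][SiH3:8]`, fluorosilane, made up of Si8, its three hydrogens and F2. F2 passes from C7 to Si8: C7-F2 breaks and Si8-F2 forms as the new bond. Si8-C9 breaks, which separates the silicon atom from the carbon chain. C9-C7 rises to a double bond, and C7 is no longer a stereocentre in the product. All energies are electronic energies in the gas phase; each reaction energy is taken between the separate, relaxed molecules of the two sides; the geometries come from B3LYP-D3(BJ)/def2-SVP and stay the same at both levels. For this step the calculation gives a reaction energy of -15.3 kcal/mol at B3LYP/def2-SVP and of -9.7 kcal/mol at B3LYP-D3(BJ)/def2-SVP, a shift of +5.6 kcal/mol. Within the class, over 158 counted steps, shifts run from +4.3 kcal/mol to +7.7 kcal/mol in eight cases of ten, with a median of +5.8 kcal/mol; among those counted, this step lies inside that span. With a further step of this class in hand, add 5.8 kcal/mol to the value at B3LYP/def2-SVP, and the result estimates its reaction energy at B3LYP-D3(BJ)/def2-SVP, give or take 1.9 kcal/mol, as far as that span reaches from the median; that margin is on the change of level alone. For this step the rule yields -15.3 kcal/mol plus 5.8 kcal/mol, that is -9.5 kcal/mol, where B3LYP-D3(BJ)/def2-SVP gives -9.7 kcal/mol; the difference, 0.2 kcal/mol, is inside the margin.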